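The bonds to make in `O=c1o[cH:3][cH:9][cH:8][c:6]1F.CS[C:1]#[C:7]C>>CS[C:1]1=[C:7](C)[C@@H:3]2OC(=O)[C@@:6]1(F)[CH:8]=[CH:9]2` are C6-C1 and C3-C7. The step drawn here, read from left to right, is a Diels-Alder reaction of a 2-pyrone with an alkyne.

Start with the pyrone, `O=c1o[cH:3][cH:9][cH:8][c:6]1F`. It is a six-membered ring of five carbons and one oxygen: the ring oxygen, then C3, C9, C8, C6, and a carbonyl carbon that closes back onto the oxygen. C3 carries a hydrogen and is bonded directly to the ring oxygen. C6 carries the fluorine and is bonded directly to the carbonyl carbon. C8 and C9, which lie between them, each carry a hydrogen. The two reacting ring carbons, C3 and C6, are the ends of the four-carbon stretch C3, C9, C8, C6.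

Now the alkyne, `CS[C:1]#[C:7]C`. C1 carries a sulfur with a methyl group on it, C7 carries a methyl group, and C1-C7 is the triple bond between them. As drawn, C6 ties to C1 and C3 ties to C7. That puts the sulfur-bearing alkyne carbon on the fluorine-bearing ring carbon, and the methyl-bearing alkyne carbon on the ring carbon next to the oxygen.

Other bonds change in the drawing alongside the two that form. C1-C7 goes from triple to double. In the pyrone the double bonds are drawn at C9-C3 and C6-C8, and both drop to single bonds. C8-C9, drawn single in the pyrone, rises to a double bond. No bond is drawn as broken outright: every atom of both molecules ends up in the one product.

That product is `CS[C:1]1=[C:7](C)[C@@H:3]2OC(=O)[C@@:6]1(F)[CH:8]=[CH:9]2`, a bridged ring system. C3 and C6 are the two bridgeheads, and three bridges of two atoms run between them: C1-C7, C8-C9, and the oxygen and carbonyl carbon of the ring ester. C6 now holds four groups: the fluorine, C1, C8 and the carbonyl carbon. C3 holds its hydrogen, the ring oxygen, C7 and C9. The sulfur group stays on C1 and the methyl group stays on C7.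

Energies are electronic, at B3LYP-D3(BJ)/def2-SVP in the gas phase, counted from the complex of the two partners; how far a bond has come means the share made of its change in Wiberg bond order between the path's two ends. This step's barrier is 25.5 kcal/mol and its reaction energy -28.2 kcal/mol. The saddle point in numbers: C6-C1 2.46 Å (bond order 0.21) and C3-C7 2.09 Å (bond order 0.40). The 375 steps of its class, computed alike, have a median of 33% for how far the two forming bonds have come at the saddle point, and eight of ten lie between 31% and 34%; here it is 32% on the mean: this step lies at the lower edge of that span, within a point of its end. These steps split at their median reaction energy, -32.2 kcal/mol: the more downhill half has its saddle points at a median of 32%, the other half at 34%: in this class the bonds have come less far at the saddle points of the more downhill steps; this step is of the less downhill half. Its class beside two others computed alike, in the order of their median reaction energies; each gives that median and the median of how far the bonds have come at the saddle points: 37 steps of the kind a 1,3-dipolar cycloaddition of a nitrile ylide to a nitrile: -58.2 kcal/mol, 23%; this step's own class, 375 steps: -32.2 kcal/mol, 33%; 495 steps of the kind a cheletropic loss of sulfur dioxide from a 3-sulfolene to a diene: +1.0 kcal/mol, 54%. A next step of this step's class has 2 points to allow for around the class's median: eight of ten or more of its steps keep within that; less far the more downhill that next step is. At the more reliable ωB97M-V/def2-TZVP the median reaction energy for the cheletropic loss of sulfur dioxide from a 3-sulfolene to a diene would be about +14 kcal/mol in place of +1.0 kcal/mol.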